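`CC[CH:8]=[N+:4]=[N-:6].c1cc(C[C:7]#[CH:3])co1>>CC[C@H:8]1[N:4]=[N:6][C:7](Cc2ccoc2)=[CH:3]1`

`CC(=O)[CH:8]=[N+:4]=[N-:6].c1cc(C[C:7]#[CH:3])co1>>CC(=O)[C@@H:8]1[N:4]=[N:6][C:7](Cc2ccoc2)=[CH:3]1`

Taken from left to right as drawn, each of the two reactions is a 1,3-dipolar cycloaddition of a diazo compound to an alkyne.

The single change between the two structures is the group on C8: an ethyl group in the ethyl member, an acetyl group in the acetyl member. The left-hand side of each reaction holds two molecules. One is the diazo compound, with C8 doubly bonded to N4, N4 doubly bonded to N6, a formal positive charge on N4 and a formal negative charge on N6. The other is a terminal alkyne: C3 and C7 share the triple bond, C3 bears hydrogen, and C7 is joined through a methylene group to a furan ring. The right-hand side of each reaction holds one uncharged molecule with a ring of five atoms, which runs C8, N4, N6, C7, C3. This ring contains two bonds absent from the left-hand side: C8-C3 and N6-C7 are new. C8-N4 drops to a single bond, and C3-C7 drops to a double bond; no link between two atoms is gone outright. The changed group sits directly on C8, an atom whose bonds change, on both sides: on the diazo carbon at the left, and on the ring carbon bonded to N4 and C3 at the right. In the acetyl member its carbonyl carbon is the atom attached to C8.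

What is compared throughout is the electronic reaction energy in the gas phase; one definition serves both members: right-hand side less left-hand side, taken between the separate, relaxed molecules of the two sides; lower means more negative or less positive, and a lower member is named only where the two differ by more than 1.0 kcal/mol; at neither level is a structure relaxed again: reactants and products stand as optimised at B3LYP-D3(BJ)/def2-SVP.

The reaction energies at B3LYP-D3(BJ)/def2-SVP are -58.8 kcal/mol (the ethyl member) and -48.6 kcal/mol (the acetyl member): a difference of 10.2 kcal/mol, and the ethyl member lies lower.

For the reaction energy at ωB97M-V/def2-TZVP the calculation returns -61.2 kcal/mol for the ethyl member and -51.3 kcal/mol for the acetyl member, so that the ethyl member lies 9.9 kcal/mol lower.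

The difference, the acetyl member's reaction energy less the ethyl member's, is itself a reaction energy: that of a formal exchange, the acetyl member's reaction run forwards and the ethyl member's run backwards.

As the level changes, the ethyl member's reaction energy shifts by -2.4 kcal/mol, the acetyl member's by -2.7 kcal/mol; the difference was +10.2 kcal/mol and becomes +9.9 kcal/mol: a change of 0.3 kcal/mol.

For 566 counted pairs from 491 reactions of the class, by size, reaction energies shift by 2.5 kcal/mol in the median and differences change by 0.5 kcal/mol; eight in ten differences change by no more than 1.4 kcal/mol; a lower member is named at B3LYP-D3(BJ)/def2-SVP in 448 pairs; at ωB97M-V/def2-TZVP that member stays lower in 405, gives way in 11, and the call is too close in 32; this pair is one of the pairs counted for the class.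

Given a further pair from this class, the difference at ωB97M-V/def2-TZVP can be put equal to the one at B3LYP-D3(BJ)/def2-SVP, a rule that is off by 1.4 kcal/mol or less eight times out of ten; of the 448 ranked pairs the ranking survives in 405; for a single reaction energy the median shift is 2.5 kcal/mol: at least twice a difference's 0.5 kcal/mol; the 1.4 kcal/mol reflects how the differences scatter, not how accurate either level is.

This pair's own difference changes by 0.3 kcal/mol between the two settings, within the rule's 1.4 kcal/mol; the ethyl member stays the lower member, at B3LYP-D3(BJ)/def2-SVP and at ωB97M-V/def2-TZVP.

How often such an estimate holds was counted on some computed cases of the class; for further cases it may hold less often.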